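`c1ccc(OC[C@@:8]2([F:5])[N:2]=[N:9]2)cc1`

We have two bonds to break, C8-N2 and C8-N9, and none to make, in `c1ccc(OC[C@@:8]2([F:5])[N:2]=[N:9]2)cc1>>c1ccc(OC[C:8][F:5])cc1.[N:2]#[N:9]`. As drawn, from left to right, this step is a loss of dinitrogen from a diazirine to a carbene.

Let us read the drawing slowly, atom by atom. The left side holds a three-membered ring of one carbon and two nitrogens, and the two nitrogens are joined by a double bond. The ring carbon, C8, also bears the fluorine F5 and a methylene carbon, and that methylene leads through an oxygen to a phenyl ring. On the right side, C8 carries F5 and the methylene and nothing else. N2 and N9 have left as a separate molecule, and N2-N9 rises to a triple bond. The phenyl ring and the oxygen are drawn alike on both sides.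

The drawing tells us what changes, and it gives us no height for the saddle point. For that we turn to the calculation. The saddle point and the minima on both sides are optimised at B3LYP-D3(BJ)/def2-SVP, in the gas phase, and every other level on our board is a single point on those structures. We can now put our questions. How high is the barrier at each level? If we hold the structures still and change the way the energy is worked out, how far does the number differ? What does the dispersion term do here? What does a new basis set do, and what does a new functional with a new basis set do? We fix our convention now: unless something else is named, barriers are counted from the reactant at its lowest located minimum and given in electronic energy, in the gas phase, at B3LYP-D3(BJ)/def2-SVP.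

We take the differences ahead of the barriers, beginning with the dispersion term. At B3LYP-D3(BJ)/def2-SVP, in electronic energy, the D3(BJ) dispersion term moves the barrier, counted from the reactant at its lowest located minimum, by 0.1 kcal/mol: the two values count as about the same. Our next entry on the board has a new basis set. With B3LYP-D3(BJ)/def2-SVP as the reference, B3LYP-D3(BJ)/6-31G(d)//B3LYP-D3(BJ)/def2-SVP gives a barrier, counted from the reactant at its lowest located minimum, that is 2.3 kcal/mol lower, in electronic energy in the gas phase. The last entry has a new functional and a new basis set at once. With B3LYP-D3(BJ)/def2-SVP as the reference, ωB97X-D/6-311+G(d,p)//B3LYP-D3(BJ)/def2-SVP gives a barrier, counted from the reactant at its lowest located minimum, that is 2.7 kcal/mol higher, in electronic energy in the gas phase.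

Now we write down the barriers themselves, going through the levels in the order we have just used. For the breaking of C8-N2 and C8-N9 at this one saddle point, with the saddle point and the minima on both sides kept as optimised at B3LYP-D3(BJ)/def2-SVP, the barrier in electronic energy above the reactant at its lowest located minimum in the gas phase comes to 36.7 kcal/mol at B3LYP-D3(BJ)/def2-SVP, 36.6 kcal/mol at B3LYP/def2-SVP, 34.4 kcal/mol at B3LYP-D3(BJ)/6-31G(d) and 39.4 kcal/mol at ωB97X-D/6-311+G(d,p).

One more question stays open on the board. What separates the ring on the left from the two molecules on the right, once those two have relaxed apart? We begin with a reaction energy that comes to 13.7 kcal/mol in electronic energy between the separate, relaxed molecules of the two sides at B3LYP-D3(BJ)/def2-SVP in the gas phase. Next on the board stands a reaction energy that comes to 9.9 kcal/mol in electronic energy between the separate, relaxed molecules of the two sides at B3LYP/def2-SVP//B3LYP-D3(BJ)/def2-SVP in the gas phase. Then comes a reaction energy that comes to 14.0 kcal/mol in electronic energy between the separate, relaxed molecules of the two sides at B3LYP-D3(BJ)/6-31G(d)//B3LYP-D3(BJ)/def2-SVP in the gas phase. The last entry is a reaction energy that comes to 10.0 kcal/mol in electronic energy between the separate, relaxed molecules of the two sides at ωB97X-D/6-311+G(d,p)//B3LYP-D3(BJ)/def2-SVP in the gas phase.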